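Note to self, bonds to make and break, read by label off `COC(=O)[C:1]([C:8](C(=O)C(F)(F)F)=[CH2:6])=[N+:4]=[N-:2]>>COC(=O)[C:1]1=[C:8](C(=O)C(F)(F)F)[CH2:6][N:2]=[N:4]1`. The step drawn here, read from left to right, is a 1,5-electrocyclisation of a vinyldiazo compound to a 3H-pyrazole. C6-N2 is the one new bond, and no bond breaks outright. C6-C8 drops to a single bond, and C8-C1 rises to a double bond. The bond from C1 to the central nitrogen N4 is drawn double on the left and single on the right. In the reactant the reacting atoms form an open chain: the methylene end C6 is doubly bonded to C8, C8 is singly bonded to C1, C1 is doubly bonded to N4, and N4 is doubly bonded to the terminal nitrogen N2. N4 carries the formal positive charge and N2 the formal negative charge; the product is drawn with no formal charges. C1 bears the methyl ester group, attached through its carbonyl carbon. C8 bears the trifluoroacetyl group, a ketone carbonyl with a trifluoromethyl group on it. C6 bears two hydrogens. The product `COC(=O)[C:1]1=[C:8](C(=O)C(F)(F)F)[CH2:6][N:2]=[N:4]1` has a five-membered ring of three carbons and two nitrogens, closed at C6-N2, and the ester and trifluoroacetyl groups stand on neighbouring ring carbons. One level serves throughout, B3LYP-D3(BJ)/def2-SVP, and the energies are electronic; the structures are the gas-phase ones throughout, and a solvent model is laid on them in single-point calculations; the zero of every barrier is the reactant at its lowest located minimum. From a conductor-like polarizable continuum model of acetonitrile to the SMD (solvation model based on density) continuum model of acetonitrile this step's barrier goes from 29.1 kcal/mol to 28.2 kcal/mol, and the shift is -0.9 kcal/mol. Looking at all 97 counted steps of this class, a median shift of -0.6 kcal/mol is found, and a span of -0.7 kcal/mol to -0.3 kcal/mol for eight of ten; this step is one of the counted; it lies below that span. Where a further step of this class comes in, the class's rule gives that step's barrier in the SMD model of acetonitrile as the one in the conductor-like model of acetonitrile less 0.6 kcal/mol; the margin that goes with the estimate is 0.3 kcal/mol, the span's greatest distance from the median; the margin is on the shift alone, not on how true either model is. Worked through for this step, 29.1 kcal/mol less 0.6 kcal/mol equals 28.5 kcal/mol; computed in the SMD model of acetonitrile, the barrier is 28.2 kcal/mol; the gap, 0.3 kcal/mol, lies inside the margin; the barrier in the conductor-like model of acetonitrile, left as it is, lies 0.9 kcal/mol from the value computed in the SMD model of acetonitrile; a step past the span's end nearer the median may still be inside the margin, which goes by the longer side.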